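I begin with what the forecaster could see, and what not. It had the drawn structures, the list of bonds that change, and the question. It had no number of the calculation.

Here is the step as drawn: `C1C[C@H:4]([CH2:7][OH:8])CO1>>[H][H].C1C[C@@H:4]([CH:7]=[O:8])CO1`. The reactant is `[OH:8][CH2:7][C@H:4]1CCOC1`. I read the labels. C4 is a ring carbon and bears H4. C7 hangs on C4 and bears H7 and O8. O8 bears H8. Between reactant and product, three bonds break: C4-H4 breaks, C7-H7 breaks, O8-H8 breaks. Two bonds form: H8-H4 forms, C4-H7 forms. On the product side stand `[H][H]` and `O=C[C@@H]1CCOC1`. The reacting atoms make a ring of six atoms at the saddle point.

Now the forecast, briefly. The forecaster reasoned that this hydrogen transfer would get no polar help from the groups around it. It thought the ring oxygen could not steady any charge at the migrating centre. It reasoned that the only driving feature would be the new carbon-oxygen double bond. The forecaster expected the geometric demand of carrying one hydrogen over while two others close on each other to be severe, so it expected the barrier to exceed that of an ordinary four-centre loss of hydrogen from an alcohol. On the lengths, the forecaster pictured the hydrogen molecule as almost made at the transition state, so it expected C4-H4 to be clearly stretched. It expected the migrating hydrogen to sit roughly in the middle of its shift, and it guessed that the new bond to C4 would be somewhat stretched beyond a normal carbon-hydrogen bond. The forecaster judged that breaking and making would be comparably advanced, so it guessed a central transition state.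

Now I turn to the calculation.

Bond orders (Wiberg, IAO basis) and IAO charges are ours, at B3LYP-D3(BJ)/def2-SVP on the geometries of the data set of Grambow, Pattanaik and Green, as is any energy named at that level. The saddle point and the energies at ωB97X-D3/def2-TZVP are that set's own: electronic energies with zero-point energy in the gas phase, each side as the set optimised it, the molecules of a side together as one complex. The set checked that the motion of the imaginary mode fits the bonds that change, and it reports no path followed down from the saddle point.

I take the geometry before anything else. What does the saddle point look like? The calculation gives lengths of 0.83 Å for H8-H4 and 1.83 Å for C4-H7 and 1.99 Å for C4-H4 and 1.14 Å for C7-H7 and 1.58 Å for O8-H8 at the transition state. I want references for these. For the breaking bonds the calculation gives C4-H4 at 1.09 Å in the reactant, C7-H7 at 1.10 Å and O8-H8 at 0.96 Å. For the forming bonds it gives H8-H4 at 0.75 Å in the products' complex and C4-H7 at 1.09 Å.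

Next I ask how far each bond has come. On the hydrogen pair and the hydroxyl bond: H8-H4 has made 72% of its change in bond order at the transition state, and O8-H8 has made 75% of its change in bond order. On the bond from the ring carbon to its own hydrogen: C4-H4 has made 80% of its change in bond order. On the migrating hydrogen: C7-H7 has made 20% of its change in bond order, and C4-H7 has made 15% of its change in bond order. I set two of these side by side: C4-H4 is further along than C7-H7 at the transition state. Over the whole set, on average the several forming and breaking bonds stand at 52% of their change in bond order at the transition state. The calculation also gives a synchronicity of 0.67 at the transition state.

Where does the charge sit? For the departing ring hydrogen the calculation gives H4 with a charge of 0.13 e in the reactant and H4 with a charge of -0.10 e at the transition state. For the hydroxyl hydrogen it gives H8 with a charge of 0.34 e in the reactant and H8 with a charge of 0.10 e at the transition state.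

The mode is next. The saddle point has a single imaginary frequency of 920i cm-1.

Now the energies. How high is the climb? The calculation gives a barrier of 91.4 kcal/mol above the reactant. Across the whole step it gives a reaction energy of 16.5 kcal/mol. For the way back there is a reverse barrier above the products' complex that comes to 74.9 kcal/mol.

I go through the items one by one. On the barrier: the blind forecast of 96.0 kcal/mol for the barrier was 4.6 kcal/mol too high. On the breaking bond at the ring carbon: the blind forecast of 1.55 Å for C4-H4 at the transition state was 0.44 Å too short. On the bond to the migrating hydrogen: the forecast of 1.38 Å for C4-H7 was 0.45 Å too short. On the position of the saddle point: the blind forecast that the transition state would be central holds: the transition state is central.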